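What could the forecaster see, and what could it not? It saw the structures. The reactant `C[C@@:2]1(c2ccoc2)[CH2:9][C:4](=O)[O:3]1` holds a four-membered ring. That ring runs from C2 to C9, on to C4, on to O3 and back to C2. C2 carries a methyl group and a furyl group, C4 carries the carbonyl oxygen, and C9 is a methylene. The products are the ketone `C[C:2](=[O:3])c1ccoc1` and ketene `[CH2:9]=[C:4]=O`. C9-C2 and O3-C4 break. C9-C4 and C2-O3 each rise to a double bond. The forecaster also had the level and the medium. It had no energy, no length and no bond order from the calculation.

What can be reasoned from so little? The forecaster pictured the ring splitting across its two opposite bonds. The forecaster thought of ketene as a high-energy cumulene and expected that product to set the height of the barrier. And which of the two bonds should give way sooner? The forecaster argued that C2 should bear developing positive or radical character well. The furan ring, the methyl group and a lone pair on O3 would all help there. It reasoned that stretching C9-C2 should push electron density onto C9 and toward the neighbouring carbonyl. The forecaster assumed that O3-C4 would keep some ester-like double bond character and resist stretching. The forecaster concluded that C9-C2 should stretch a long way at the transition state, while O3-C4 would move only a little. The forecaster judged that O3-C4 would remain largely intact and that the transition state would be central. The forecaster guessed one figure for the barrier and one length for each breaking bond.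

Each of those items now needs its own test, and a height means nothing until its terms are fixed. One convention comes ahead of any energy: the level is ωB97M-V/def2-TZVP//B3LYP-D3(BJ)/def2-SVP in the gas phase and the energies are given in free energy (harmonic, 1 atm), unless something else is named; a barrier is counted from the minimum at the reactant end of the path.

How high is the climb? The calculation gives a barrier of 49.7 kcal/mol in free energy (harmonic, 1 atm) above the minimum at the reactant end of the path at ωB97M-V/def2-TZVP//B3LYP-D3(BJ)/def2-SVP in the gas phase. The blind forecast of 50.0 kcal/mol for the barrier in free energy (harmonic, 1 atm) above the minimum at the reactant end of the path at ωB97M-V/def2-TZVP//B3LYP-D3(BJ)/def2-SVP in the gas phase came out 0.3 kcal/mol too high, which counts as a hit. And what does the whole step cost from one end to the other? The step comes with a 14.8 kcal/mol reaction energy in free energy (harmonic, 1 atm) between the minima at the two ends of the path at ωB97M-V/def2-TZVP//B3LYP-D3(BJ)/def2-SVP in the gas phase.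

Now the geometry, one bond at a time. A length at the saddle point says little by itself, and it needs its starting point beside it. C9-C2 is the bond to ask about next. The ring starts with a C9-C2 distance of 1.55 Å at the reactant end of the path, and the optimised saddle point has a C9-C2 distance of 2.42 Å at the transition state. The forecast of 2.20 Å for C9-C2 came out 0.22 Å too short.

What about the opposite side of the ring? There the path starts with an O3-C4 distance of 1.37 Å at the reactant end of the path and comes to an O3-C4 distance of 1.57 Å at the transition state. The forecast of 1.80 Å for O3-C4 came out 0.23 Å too long.

Lengths are one measure of a bond, and bond orders are another: bond orders are Wiberg bond orders in the IAO basis and charges are IAO charges, at B3LYP-D3(BJ)/def2-SVP. What do they say at the saddle point? The two breaking bonds come with C9-C2 with a bond order of 0.30 at the transition state and O3-C4 with a bond order of 0.66. The other two changing bonds carry C9-C4 with a bond order of 1.36 and C2-O3 with a bond order of 1.21.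

Does the path pass through any resting point on the way? Along the path the bonds change in one stage. In what sequence, then? Along the path C9-C2 changes before O3-C4. How far has each breaking bond come at the saddle point? C9-C2 stands at 69% of its change in bond order at the transition state, while O3-C4 stands at 37% of its change in bond order. On average the two breaking bonds stand at 53% of their change in bond order. On the look of the transition state, the blind forecast that the transition state would be central holds: this is a central transition state.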